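The bonds in this step change inside a ring of five atoms, and the structures show which ones: `C=C/[CH:4]=[N+:9](\C)[CH2-:3].CC[C:5]#[C:2]C>>C=C[C@@H:4]1[N:9](C)[CH2:3][C:2](C)=[C:5]1CC`. The step drawn here, read from left to right, is a 1,3-dipolar cycloaddition of an azomethine ylide to an alkyne.

Take the ring atom by atom. The ylide `C=C/[CH:4]=[N+:9](\C)[CH2-:3]` brings three of the five: C4, N9 and C3. N9 carries the positive charge and a methyl group, and it is double-bonded to C4 and single-bonded to C3. C3 is a methylene end with the negative charge. C4 bears one hydrogen and a vinyl group. The alkyne `CC[C:5]#[C:2]C` brings the other two, C5 and C2, joined by the triple bond. C5 bears an ethyl group and C2 a methyl group.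

Two bonds form, C4-C5 and C3-C2, and each of them joins an end of the ylide to an end of the alkyne. C4-N9 drops to a single bond. In the drawn product `C=C[C@@H:4]1[N:9](C)[CH2:3][C:2](C)=[C:5]1CC`, C5-C2 is a double bond. Going round the ring of the product, the atoms run N9, C3, C2, C5, C4, and back to N9. The vinyl group, the ethyl group and the methyl groups all stand outside the ring. The formal charges on N9 and C3 are gone from the drawing, so the product is a neutral molecule.

Now for the numbers. What follows is electronic energy at B3LYP-D3(BJ)/def2-SVP in the gas phase, with each barrier counted from the complex of the two partners, wherever nothing else is named. Charges are IAO charges and bond orders are Wiberg bond orders in the IAO basis.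

The bonds to watch are C4-C5 and C3-C2. 3% into the stretch of the path in which the bonds change, the electronic energy at B3LYP-D3(BJ)/def2-SVP in the gas phase stands at 3.9 kcal/mol above the complex of the two partners; C4-C5 is 2.83 Å long (bond order 0.05), C3-C2 is 2.75 Å long (0.07).

How high is the barrier? The calculation gives a 7.0 kcal/mol barrier in electronic energy above the complex of the two partners at B3LYP-D3(BJ)/def2-SVP in the gas phase. Beside it stands an 8.0 kcal/mol barrier in electronic energy above the complex of the two partners at ωB97M-V/def2-TZVP//B3LYP-D3(BJ)/def2-SVP in the gas phase.

Where does the transition state lie? The transition state comes at 29% of the stretch of the path in which the bonds change. How far have the two new bonds come there? The two forming bonds have made 21% of their change in bond order at the transition state, on average: by that measure (under 40% early, over 60% late) it is early; where it lies on the way, in per cent of the stretch, is another measure. The path runs in one stage.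

Look again at C4-C5 and C3-C2. 99% into the stretch of the path in which the bonds change, the electronic energy at B3LYP-D3(BJ)/def2-SVP in the gas phase stands at 46.8 kcal/mol below the complex of the two partners; C4-C5 is 1.65 Å long (bond order 0.91), C3-C2 is 1.54 Å long (0.97). From the point at 99% of that stretch the energy has 18.4 kcal/mol yet to fall to the minimum at the product end of the path. The step comes out with a -65.2 kcal/mol reaction energy in electronic energy between the minima at the two ends of the path at B3LYP-D3(BJ)/def2-SVP in the gas phase.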